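Let us begin with what the forecaster has in front of it: the drawn reaction, `C/[N+:2]([CH2-:4])=[CH:6]/c1ccccc1.Br[C:8]#[CH:9]>>C[N:2]1[CH2:4][CH:9]=[C:8](Br)[C@@H:6]1c1ccccc1`, the list of bonds that change, the level and the medium. It has no number from the calculation, and that is all the board holds for it.

The step drawn here, read from left to right, is a 1,3-dipolar cycloaddition of an azomethine ylide to an alkyne.

Partner A is `[CH2-:4]/[N+:2](C)=[CH:6]\c1ccccc1`, which bears N2, C4 and C6, and partner B is `[CH:9]#[C:8]Br`, which bears C8 and C9.

Let us read the drawing first. N2 carries the positive charge and a methyl group, and it is joined by a double bond to C6, which bears the phenyl group. C4 is a methylene end with the negative charge. In partner B, C8 bears the bromine and C9 bears the hydrogen, with a triple bond between them. The new bonds to draw are C4-C9 and C6-C8. The product is a ring of five atoms, N2, C4, C9, C8 and C6, with the N2-C6 double bond now a single bond, a double bond between C8 and C9, the bromine on C8 and the phenyl group on C6.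

Now the forecaster's reasoning. The forecaster reasoned that the filled orbital of partner A meeting the empty orbital of partner B would be the main interaction. It expected the largest coefficient of that filled orbital on C4, because the phenyl group at C6 should pull density away from that end. It reasoned that the lone pairs of the bromine would shield C8 and that C9 would be the more electrophilic site. The forecaster concluded that C4-C9 should be clearly the shorter forming bond at the transition state and that C6-C8 should be the longer one. The forecaster expected an early transition state, because partner A should be highly reactive and the step strongly exergonic. It guessed a value for the barrier above the complex of the two partners. The forecaster reasoned that the cost of association would already be paid at that complex.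

Now we turn to the calculation, and we start with geometry. At the saddle point we have C4-C9 measuring 2.52 Å at the transition state. The forecast of 2.20 Å for C4-C9 came out 0.32 Å too short. The optimised structure also has C6-C8 measuring 2.59 Å. The forecast of 2.60 Å for C6-C8 came out 0.01 Å too long, which counts as a hit. Setting the two side by side, C6-C8 at the transition state, 2.59 Å, is longer than C4-C9, 2.52 Å. For scale, we write beside them C6-C8 measuring 1.52 Å at the product end of the path and C4-C9 measuring 1.50 Å.

Next we ask how far the bonding has come, and we fix our terms on the board: charges are IAO charges and bond orders are Wiberg bond orders in the IAO basis, at B3LYP-D3(BJ)/def2-SVP. Across the forming bonds we read a C6-C8 bond order of 0.16 at the transition state and a C4-C9 bond order of 0.19. In the old skeleton we read a C8-C9 bond order of 2.64, alongside a C6-N2 bond order of 1.30 and a C4-N2 bond order of 1.36. C6-C8 has made 15% of its change in bond order, and C4-C9 has made 18% of its change in bond order. On average the two forming bonds stand at 16% of their change in bond order. C4-C9 and C6-C8 are about equally far along at the transition state, with a synchronicity of 0.92 at the transition state. Along the path the bonds change in one stage. As for where this saddle point stands on the path, the blind forecast that the transition state would be early holds: this is an early transition state.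

Let us look at the charges on the atoms of one new bond. The calculation has C4 with a charge of -0.36 e at the reactant end of the path, and then C4 with a charge of -0.28 e at the transition state. On the alkyne end of that bond we find C9 with a charge of -0.22 e at the reactant end of the path, and then C9 with a charge of -0.25 e at the transition state.

Energies come next, so we write the convention down: unless something else is named, an energy here is a free energy (harmonic, 1 atm) at ωB97M-V/def2-TZVP on geometries from B3LYP-D3(BJ)/def2-SVP in the gas phase and a barrier is counted from the complex of the two partners. Bending the partners into shape has its price, and the electronic distortion energy of partner A at B3LYP-D3(BJ)/def2-SVP in the gas phase, 4.0 kcal/mol, is smaller than that of partner B, 7.6 kcal/mol. Against that price we set an electronic interaction energy of -13.6 kcal/mol between the two distorted partners at the transition state at B3LYP-D3(BJ)/def2-SVP in the gas phase. Turning to the frontier orbitals, the gap from the HOMO of partner A to the LUMO of partner B at B3LYP-D3(BJ)/def2-SVP, 4.4 eV, is smaller than the gap from the HOMO of partner B to the LUMO of partner A at B3LYP-D3(BJ)/def2-SVP, 6.4 eV. Over the whole step we note a reaction energy of -81.4 kcal/mol at ωB97M-V/def2-TZVP//B3LYP-D3(BJ)/def2-SVP in the gas phase, in free energy (harmonic, 1 atm), between the minima at the two ends of the path.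

How high is the climb from the complex to the saddle point? With the saddle point and the minima on both sides kept as optimised at B3LYP-D3(BJ)/def2-SVP, the barrier in free energy (harmonic, 1 atm) above the complex of the two partners in the gas phase comes to 6.6 kcal/mol at B3LYP-D3(BJ)/def2-SVP, 8.6 kcal/mol at M06-2X/def2-TZVP, 5.8 kcal/mol at PBE0-D3(BJ)/def2-SVP, 9.3 kcal/mol at ωB97X-D/def2-TZVP and 7.7 kcal/mol at ωB97M-V/def2-TZVP. The blind forecast of 12.0 kcal/mol for the barrier in free energy (harmonic, 1 atm) above the complex of the two partners at ωB97M-V/def2-TZVP//B3LYP-D3(BJ)/def2-SVP in the gas phase came out 4.3 kcal/mol too high.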